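The structures as drawn come before anything else: `O=C1C(=O)[C@H](c2cc(O)c(O)c(OC[CH:4]=[CH2:3])[c:1]2)Oc2cc(O)cc(O)c21>>O=C1C(=O)[C@H](c2cc(O)c(O)c3[c:1]2[CH2:3][CH:4]CO3)Oc2cc(O)cc(O)c21`.

Which groups sit at the reacting atoms? C1 is a ring carbon of the phenol ring and carries the unpaired electron. One neighbour of C1 bears the allyl ether oxygen, and the other bears the ring with the two adjacent carbonyl groups. C3 is the terminal methylene of the allyl group. C4 is the inner alkene carbon, joined to the methylene on the ether oxygen.

The drawing shows an attack of an aryl radical on an allyl group that makes a six-membered ring.

Which bonds change? C3-C1 forms, and C3-C4 becomes a single bond. In the product, C4 carries the unpaired electron.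

What should this cost? The forecaster thought the intrinsic barrier for attack of C1 on C3 should be small. It reasoned that the tether had to bring C3 over to the in-plane radical orbital on C1. The forecaster judged this geometric demand to be the main cost. It argued that freezing the allyl rotors should add some entropy cost to the free energy barrier. The forecaster expected an early transition state with a long forming bond.

How long is the forming bond at the saddle point? The optimised structure shows C3-C1 at 2.30 Å in the transition structure. The guess of 2.27 Å for C3-C1 was 0.03 Å too short. Then comes a C3-C1 distance of 1.51 Å at the product end.

And the alkene bond? The calculation yields C3-C4 of length 1.32 Å at the path's start, a C3-C4 distance of 1.34 Å at the saddle point and a C3-C4 distance of 1.48 Å at the product end of the path.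

How large is the barrier? Both geometries and energies rest on OrbMol v2 (a neural network potential). Barriers start from the path's first minimum, as gas-phase free energy (298 K, 1 atm, Grimme's treatment of low modes). For this ring closure the computation finds a barrier that comes to 9.1 kcal/mol. On the height, the blind forecast of 8.0 kcal/mol for the barrier turned out 1.1 kcal/mol too low. The path was traced from one starting conformer.

Where does the step finish? The computed profile closes with a -34.8 kcal/mol reaction energy between the two end minima. The potential imitates ωB97M-V in def2-TZVPD.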